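What the forecaster could see was the drawn reaction, `C[C:8]([C:3](=O)[CH:7](C(N)=O)[CH3:9])=[CH2:6]>>NC(=O)[CH:7]=[CH2:9].C[C:8](=[C:3]=O)[CH3:6]`, the list of bonds that change, and the method to be used. What it could not see was any number: no energy, no length, no bond order.

The drawing itself says a good deal. The starting material `[CH2:6]=[C:8](C)[C:3](=O)[CH:7]([CH3:9])C(N)=O` is a ketone. On one side of the carbonyl carbon C3 sits C8, which bears a methyl group and the terminal methylene C6. On the other side sits C7, which bears the amide group and the methyl carbon C9. H9 is one of the hydrogens on C9. The atoms H9, C9, C7, C3, C8 and C6 can be traced round as a loop. The products are the unsaturated amide `[CH2:9]=[CH:7]C(N)=O` and the ketene `C[C:8]([CH3:6])=[C:3]=O`. To get there, C6-H9 forms, H9-C9 breaks and C3-C7 breaks. In the drawings C7-C9 rises to a double bond, C8-C3 rises to a double bond, and C6-C8 drops to a single bond.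

From this the forecaster pictured one motion around the loop, with the hydrogen passing across while the carbon skeleton comes apart. It reasoned that a strong bond between two carbons and a bond from carbon to hydrogen would have to give way in the same motion. The forecaster thought that the new bond to hydrogen and the two new double bonds would pay this back only in part, so the barrier should be that of a demanding thermal fragmentation. For the geometry, the forecaster expected C3-C7 to be stretched clearly beyond a normal single bond at the top of the climb. It expected H9 to sit roughly midway between its old carbon and its new one. On the position of the transition state the forecaster weighed two things. A ketene and an alkene should lie above the ketone in energy, which would push the transition state toward the products. The cyclic array should keep bond making and bond breaking even. The forecaster concluded that the transition state would be central.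

Now to the optimised saddle point, where the reacting atoms form a ring of six. The hydrogen comes first: the structure has an H9-C9 distance of 1.10 Å at the reactant end of the path and an H9-C9 distance of 1.40 Å at the transition state. The forecast of 1.38 Å for H9-C9 is 0.02 Å shorter than the calculated value and counts as a hit. On the other side of the hydrogen the structure shows a C6-H9 distance of 1.32 Å. The carbon skeleton starts from a C3-C7 distance of 1.54 Å at the reactant end of the path and reaches a C3-C7 distance of 2.19 Å at the transition state. For this bond, the forecast of 2.12 Å for C3-C7 is 0.07 Å shorter than the calculated value and counts as a hit.

How far along are the bonds? A word on terms: by bond order is meant the Wiberg bond order in the IAO basis, by charge the IAO charge, at B3LYP-D3(BJ)/def2-SVP. By that measure C6-H9 has covered 52% of the way to its product bond order at the transition state, and H9-C9 has covered 55% of the way to its product bond order. For the skeleton, C3-C7 has covered 63% of the way to its product bond order. On average the three forming and breaking bonds stand at 57% of their change in bond order. The blind forecast that the transition state would be central holds: the saddle point is central.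

That leaves the energy. The convention: barriers are counted from the minimum at the reactant end of the path; unless something else is named they are given in electronic energy, in the gas phase, at ωB97M-V/def2-TZVP//B3LYP-D3(BJ)/def2-SVP. The products lie at a reaction energy of 27.2 kcal/mol in electronic energy between the minima at the two ends of the path at ωB97M-V/def2-TZVP//B3LYP-D3(BJ)/def2-SVP in the gas phase. The calculation finds a barrier of 66.0 kcal/mol in electronic energy above the minimum at the reactant end of the path at ωB97M-V/def2-TZVP//B3LYP-D3(BJ)/def2-SVP in the gas phase. As to the height, the blind forecast of 43.0 kcal/mol for the barrier in electronic energy above the minimum at the reactant end of the path at ωB97M-V/def2-TZVP//B3LYP-D3(BJ)/def2-SVP in the gas phase lies 23.0 kcal/mol under the calculated value.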